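`N#C[C@H:6]1[C:8](=O)[CH:3]=[C:5]1c1ccoc1`

A cyano group and a hydrogen sit on C6, the one stereocentre of the reactant `N#C[C@H:6]1[C:8](=O)[CH:3]=[C:5]1c1ccoc1`. A furan ring sits on C5, joined through a beta carbon, one atom removed from the furan oxygen. C8 is a carbonyl carbon, and C3 bears a hydrogen and no other substituent. These four carbons make up a four-membered ring, which runs C6, C8, C3, C5 and closes back to C6. The carbonyl carbon therefore has the cyano-bearing carbon on one side and an alkene carbon on the other, and the second alkene carbon holds the furan ring.

The reaction breaks C8-C6, the single bond between the carbonyl carbon and the cyano-bearing carbon, and the ring opens to a chain. No new bond forms as drawn: the three remaining ring bonds stay in place and change their order. C8-C3 rises to a double bond, so C8 ends up doubly bonded to both C3 and its oxygen, and a ketene results. C5-C6 rises to a double bond. C3-C5 drops to a single bond.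

The product `N#C/[CH:6]=[C:5](/c1ccoc1)[CH:3]=[C:8]=O` is an isomer of the reactant, an open chain of the same four carbons that runs C6, C5, C3, C8 and ends in the ketene oxygen. The cyano group stays on C6, now a doubly bonded carbon with one hydrogen, so the stereocentre of the reactant is gone. The furan ring stays on C5, now the branch point of the chain. C3 keeps its hydrogen and links the alkene to the ketene. Across the alkene of the product, the cyano group stands trans to the furan ring and cis to C3.

This reaction's class has a card, which rests on 59 reactions of our own computing; each is, as drawn, an electrocyclic ring opening of a cyclobutenone to a vinylketene, and has a path that joins its two ends; all of them have an aryl or hetaryl group as their varied group. A barrier counts from the minimum at the reactant end of the path; all energies are electronic, at ωB97M-V/def2-TZVP//B3LYP-D3(BJ)/def2-SVP in the gas phase. From 24.1 kcal/mol to 37.2 kcal/mol run the middle eight tenths of the card's barriers; the median of all is 29.2 kcal/mol. As an estimate for a member left out, the median of the others has a mean absolute error of 4.5 kcal/mol; for 20% of the members it lies within two kcal/mol. This reaction's own estimate, made without it, is 29.2 kcal/mol. Its calculated barrier is 24.1 kcal/mol. Against the card's middle eight tenths this barrier lies at the span's lower edge. The estimate came out 5.1 kcal/mol too high, a miss larger than the card's mean error of 4.5 kcal/mol. At the saddle point, for C8-C6 the card's middle eight tenths run from 2.11 Å to 2.17 Å, the card's estimate is 2.13 Å, the calculated length 2.18 Å. As judged by how far its bonds have changed, the saddle point is late.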